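`O[CH:1]=[O:5].C=N[NH:9][NH2:4]`

Look at the ring of six atoms at the saddle point: C1, H9, N9, N4, H4 and O5. Which molecules does it join? On one side you have `[O:5]=[CH:1]O`, on the other `C=N[NH:9][NH2:4]`, and two hydrogens pass from the second molecule to the first. Now read the changes off the drawings. H9-N9 breaks and C1-H9 forms. H4-N4 breaks and O5-H4 forms. N9-N4 rises to a double bond, and C1-O5 drops to a single bond. What do you get? You get `O[CH2:1][OH:5]`, where C1 now carries two hydroxyl groups, and `[H]/[N:4]=[N:9]\N=C`, where N4 keeps one hydrogen.

Where do the geometries come from? The saddle point and the minima on both sides were optimised at B3LYP-D3(BJ)/def2-SVP, and every other level here is a single point on those geometries. So what is open? How high is this barrier, and how far does its number differ from level to level? And what lies between the two sides of the step?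

The level is B3LYP-D3(BJ)/def2-SVP in the gas phase and the energies are given in electronic energy, unless something else is named; a barrier is counted from the separated molecules. Take the shifts one level at a time, and begin with the level that carries the same basis set name. Set against B3LYP-D3(BJ)/def2-SVP, B3LYP/def2-SVP//B3LYP-D3(BJ)/def2-SVP raises the barrier, counted from the separated molecules, by 3.1 kcal/mol, both in electronic energy in the gas phase. The next level has a different name on both counts. Set against B3LYP-D3(BJ)/def2-SVP, ωB97M-V/def2-TZVP//B3LYP-D3(BJ)/def2-SVP raises the barrier, counted from the separated molecules, by 10.4 kcal/mol, both in electronic energy in the gas phase. And the barriers themselves, how high are they? On the geometries optimised at B3LYP-D3(BJ)/def2-SVP, the saddle point's and those of the minima on both sides, the barrier in electronic energy above the separated molecules in the gas phase comes to 50.6 kcal/mol at B3LYP-D3(BJ)/def2-SVP, 53.7 kcal/mol at B3LYP/def2-SVP and 61.0 kcal/mol at ωB97M-V/def2-TZVP.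

Now turn to the two sides of the step, taken as separate molecules. What energy lies between them? You can take the levels in the same order as before. The calculation has a 26.5 kcal/mol reaction energy in electronic energy between the separate, relaxed molecules of the two sides at B3LYP-D3(BJ)/def2-SVP in the gas phase. Next to it stands a 25.9 kcal/mol reaction energy in electronic energy between the separate, relaxed molecules of the two sides at B3LYP/def2-SVP//B3LYP-D3(BJ)/def2-SVP in the gas phase. And the third entry for you is a 20.7 kcal/mol reaction energy in electronic energy between the separate, relaxed molecules of the two sides at ωB97M-V/def2-TZVP//B3LYP-D3(BJ)/def2-SVP in the gas phase.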